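`CC(C)C[C:8](=[CH2:6])[CH2:1][N+:9](C)(C)[O-:7]`

A: Start at N9. It carries two methyl groups and O7, with a formal positive charge on N9 and a formal negative charge on O7. Its fourth substituent is C1, a methylene group that leads on to C8.

B: And C8?

A: C8 holds an isobutyl group and a double bond to the terminal methylene C6. Here is the whole step: `CC(C)C[C:8](=[CH2:6])[CH2:1][N+:9](C)(C)[O-:7]>>CC(C)C[C:8]([CH2:6][O:7][N:9](C)C)=[CH2:1]`

B: Which bonds change?

A: C6-O7 forms and C1-N9 breaks. C8-C1 rises to a double bond, and C6-C8 drops to a single bond. O7 stays on N9, as do the two methyl groups, and the product as drawn carries no formal charges.

A: The step drawn here, read from left to right, is a [2,3]-Meisenheimer rearrangement of an allylic amine oxide.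

B: Two things are open, then. How high is the barrier, and how far does the number differ from level to level? Where do the structures come from?

A: The saddle point and the minima on both sides were optimised at B3LYP-D3(BJ)/def2-SVP. Every other level is a single point on those structures. Here the level is B3LYP-D3(BJ)/def2-SVP in the gas phase, energies are told in electronic energy and a barrier is measured from the reactant at its lowest located minimum, save where something else is named.

B: How high does the saddle point stand on the level that found it?

A: The calculation arrives at a 15.1 kcal/mol barrier in electronic energy above the reactant at its lowest located minimum at B3LYP-D3(BJ)/def2-SVP in the gas phase.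

B: What do the single points give?

A: The first of them yields a 15.8 kcal/mol barrier in electronic energy above the reactant at its lowest located minimum at B3LYP/6-31G(d)//B3LYP-D3(BJ)/def2-SVP in the gas phase. The second yields a 19.9 kcal/mol barrier in electronic energy above the reactant at its lowest located minimum at PBE0-D3(BJ)/def2-TZVP//B3LYP-D3(BJ)/def2-SVP in the gas phase.

B: Now the reaction energies, in the same order.

A: The step from the amine oxide to the product comes out with a -14.1 kcal/mol reaction energy in electronic energy between the reactant and the product, each at its lowest located minimum at B3LYP-D3(BJ)/def2-SVP in the gas phase. Next comes a -16.3 kcal/mol reaction energy in electronic energy between the reactant and the product, each at its lowest located minimum at B3LYP/6-31G(d)//B3LYP-D3(BJ)/def2-SVP in the gas phase. The last entry is a -10.7 kcal/mol reaction energy in electronic energy between the reactant and the product, each at its lowest located minimum at PBE0-D3(BJ)/def2-TZVP//B3LYP-D3(BJ)/def2-SVP in the gas phase.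

B: Back to the barriers. How far does each single point stand from the value on the level of the structures?

A: From B3LYP-D3(BJ)/def2-SVP to B3LYP/6-31G(d)//B3LYP-D3(BJ)/def2-SVP the barrier, counted from the reactant at its lowest located minimum, moves by 0.7 kcal/mol: the two values count as about the same; both barriers are in electronic energy in the gas phase.

B: And the remaining level?

A: From B3LYP-D3(BJ)/def2-SVP to PBE0-D3(BJ)/def2-TZVP//B3LYP-D3(BJ)/def2-SVP the barrier, counted from the reactant at its lowest located minimum, rises by 4.8 kcal/mol; both barriers are in electronic energy in the gas phase.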